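Take the drawing first and trust only what it shows: `C/[N+:2]([CH2-:4])=[CH:7]/[C:1](C)=O.C/[CH:5]=[CH:9]/CC#N>>C[N:2]1[CH2:4][C@@H:5](C)[C@H:9](CC#N)[C@H:7]1[C:1](C)=O`. As drawn, from left to right, this step is a 1,3-dipolar cycloaddition of an azomethine ylide to an alkene.

Look at the left partner. N2 carries a methyl group and the formal positive charge. Its neighbour C4 is a methylene end with the formal negative charge. Its other neighbour, C7, is joined to N2 by a double bond and holds one hydrogen and an acetyl group, attached through the carbonyl carbon C1. In the right partner, C5 and C9 are the two carbons of the double bond: C5 bears a methyl group and C9 a cyanomethyl group.

The drawing also says what must change. C7-C9 forms and C4-C5 forms, two new bonds, and a five-membered ring closes through N2, C4, C5, C9 and C7. C9-C5 drops to a single bond, and so does N2-C7. C4-N2 and C7-C1 are drawn single on both sides. In the drawn product the formal charges are gone, N2 keeps its methyl group, C4 is a ring methylene, and the methyl, cyanomethyl and acetyl groups sit on C5, C9 and C7 in turn.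

A drawing, though, carries bonds and charges alone, and energies need a calculation. Its terms come first: the level is B3LYP-D3(BJ)/def2-SVP in the gas phase, the energies are given in electronic energy and a barrier is counted from the complex of the two partners, unless something else is named. The bond orders are of Wiberg's kind, in the IAO basis and the charges are IAO charges.

Pick a point on the climb: how far apart stand C7 and C9, and C4 and C5? Once 24% of the stretch of the path in which the bonds change lies behind, the electronic energy at B3LYP-D3(BJ)/def2-SVP in the gas phase has come to 9.4 kcal/mol above the complex of the two partners; C7-C9 measures 2.69 Å (bond order 0.11), C4-C5 measures 2.46 Å (0.17).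

Where does the transition state lie? The transition state lies at 40% of the stretch of the path in which the bonds change.

And how high is it? The climb comes out as an 11.7 kcal/mol barrier at B3LYP-D3(BJ)/def2-SVP in the gas phase, in electronic energy, above the complex of the two partners. Beside it stands a 14.2 kcal/mol barrier at ωB97M-V/def2-TZVP//B3LYP-D3(BJ)/def2-SVP in the gas phase, in electronic energy, above the complex of the two partners. The shape of this transition state is exo, with the acetyl carbonyl group s-cis to the reacting N2-C7 double bond.

Is that saddle point early or late? Early or late is judged here by the bond orders: on average the two forming bonds have come 31% of their way at the transition state (early under 40%, late over 60%), which makes it early; the place on the way, in per cent of the stretch, is a second measure.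

The path has a single stage.

What do C7-C9 and C4-C5 look like further along? Once 77% of the stretch of the path in which the bonds change lies behind, the electronic energy at B3LYP-D3(BJ)/def2-SVP in the gas phase has come to 9.0 kcal/mol below the complex of the two partners; C7-C9 measures 2.08 Å (bond order 0.66), C4-C5 measures 1.65 Å (0.90).

From the point at 77% of that stretch the energy has 28.1 kcal/mol yet to fall to the minimum at the product end of the path. The step has a reaction energy of -37.1 kcal/mol at B3LYP-D3(BJ)/def2-SVP in the gas phase, in electronic energy, between the minima at the two ends of the path. With the geometries unchanged, a better level, ωB97M-V/def2-TZVP, gives this step a reaction energy of -45.5 kcal/mol.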